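`COc1cccc([C:1]#[N+:2][O-:8])c1.FC(F)(F)[C:3]#[CH:4]`

Five atoms make up the ring in which the bonds change: C1, N2 and O8 from one partner, C3 and C4 from the other. The step as drawn is `COc1cccc([C:1]#[N+:2][O-:8])c1.FC(F)(F)[C:3]#[CH:4]>>COc1cccc(-[c:1]2[n:2][o:8][c:3](C(F)(F)F)[cH:4]2)c1`. As drawn, from left to right, this step is a 1,3-dipolar cycloaddition of a nitrile oxide to an alkyne.

On the left stands `COc1cccc([C:1]#[N+:2][O-:8])c1`, a benzene ring carrying a methoxy group and, meta to it, the chain of C1, N2 and O8. C1 is the carbon attached to the benzene ring, N2 carries a formal positive charge and O8 a formal negative charge. C1-N2 is drawn as a triple bond. The partner is `[CH:4]#[C:3]C(F)(F)F`, a terminal alkyne with a triple bond between C3 and C4: C3 carries the trifluoromethyl group and C4 carries the hydrogen.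

On the right stands `COc1cccc(-[c:1]2[cH:4][c:3](C(F)(F)F)[o:8][n:2]2)c1`, with a five-membered ring of three carbons, one nitrogen and one oxygen. Nothing leaves: every atom of the two partners ends up in one molecule. Two bonds form. The drawing joins C1 to C4, the carbon with the hydrogen, and O8 to C3, the carbon with the trifluoromethyl group. C4, still carrying its hydrogen, stands between C1 and C3 in the new ring. C1-N2 and C4-C3 both lie in that ring, and neither is drawn triple there.

Anyone planning this coupling wants three things from the calculation: where the transition state lies, what the barrier is, and how far the two new bonds have come there. The setting, unless another is named: electronic energy, B3LYP-D3(BJ)/def2-SVP, the gas phase, with a barrier measured from the complex of the two partners. The bond orders are of Wiberg's kind, in the IAO basis.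

The atoms to read are C1 and C4, and O8 and C3. In the calculation, the point at 3% of the stretch of the path in which the bonds change has an electronic energy at B3LYP-D3(BJ)/def2-SVP in the gas phase of 9.0 kcal/mol above the complex of the two partners, with 2.50 Å for C1-C4 (bond order 0.08), 2.50 Å for O8-C3 (0.07).

Where does the transition state lie? The transition state lies at 25% of the stretch of the path in which the bonds change.

How high is the barrier? The calculation finds a 12.7 kcal/mol barrier at B3LYP-D3(BJ)/def2-SVP in the gas phase, in electronic energy, above the complex of the two partners. Right beside that comes a 14.9 kcal/mol barrier at ωB97M-V/def2-TZVP//B3LYP-D3(BJ)/def2-SVP in the gas phase, in electronic energy, above the complex of the two partners.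

How far have the two forming bonds come at the transition state? At the transition state the two forming bonds stand, on average, at 19% of their change in bond order; under 40% counts as early and over 60% as late, so it is early; the per cent of the stretch measures something else, the place on the way. Along the path the bonds change in one stage.

Look again at the two pairs, C1 with C4 and O8 with C3: the point at 100% of the stretch of the path in which the bonds change has an electronic energy at B3LYP-D3(BJ)/def2-SVP in the gas phase of 62.1 kcal/mol below the complex of the two partners, with 1.48 Å for C1-C4 (bond order 1.18), 1.44 Å for O8-C3 (1.06). The path goes on beyond the point at 100% of that stretch: the energy there is still 17.2 kcal/mol above the minimum at the product end of the path. The step has a reaction energy of -79.3 kcal/mol at B3LYP-D3(BJ)/def2-SVP in the gas phase, in electronic energy, between the minima at the two ends of the path.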